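Notes to self on this azide step. The forecaster could see the structures, the bonds that change, the level, the medium and the question asked, but no number of the calculation. The reaction as drawn: `COC(=O)[N:5]=[N+:9]=[N-:6].COC[C:3](C)=[CH2:7]>>COC[C@:3]1(C)[N:6]=[N:9][N:5](C(=O)OC)[CH2:7]1`. As drawn, from left to right, this step is a 1,3-dipolar cycloaddition of an azide to an alkene. Partner A is `COC(=O)[N:5]=[N+:9]=[N-:6]`, which bears N5, N6 and N9, and partner B is `[CH2:7]=[C:3](C)COC`, which bears C3 and C7.

Reading the drawing: N5 carries the ester group, N9 is the middle nitrogen and N6 the terminal one. C7 is the methylene end of the alkene, and C3 carries a methyl group and a methoxymethyl group. Two bonds form, N5-C7 and N6-C3. So the drawn product has a five-membered ring of C3, N6, N9, N5 and C7, with a double bond between N6 and N9.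

The forecaster reasoned that the ester group on N5 would lower the empty orbital of the azide. It reasoned that the filled orbital of the alkene would donate into that empty orbital. The filled orbital should be richest at the unsubstituted end C7, and the forecaster mistakenly took the accepting orbital to be largest at N5, though in an azide it is larger at the terminal nitrogen, N6. The forecaster expected N5-C7 to be the more advanced bond. N6-C3 should stay longer, since it would have to form at a carbon that would become quaternary.

For the barrier, the forecaster argued that the azide would have to bend and lose its linear delocalization. The ester group should narrow the orbital gap and bring the barrier down somewhat. The barrier above the complex would have to come from weighing these two effects. The forecaster pictured both bonds as substantially engaged. It concluded that the transition state would be central.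

Now the calculation. The path has a single stage. The saddle point between the two ends carries a single imaginary frequency of 299i cm-1.

Take the bond at the methylene end. The optimised structure has N5-C7 measuring 2.18 Å at the transition state; the forecast of 2.08 Å for N5-C7 came out 0.10 Å too short, which counts as a hit.

At the substituted carbon, the same structure has N6-C3 measuring 2.17 Å. The forecast of 2.38 Å for N6-C3 came out 0.21 Å too long.

In the closed ring the calculation has N5-C7 measuring 1.46 Å at the product end of the path and N6-C3 measuring 1.50 Å.

How far have the bonds come? The bond orders are of Wiberg's kind, in the IAO basis and the charges are IAO charges, at B3LYP-D3(BJ)/def2-SVP. The bond order of N5-C7 at the transition state, 0.30, and that of N6-C3, 0.32, are about the same. Inside the partners, the saddle point has an N5-N9 bond order of 1.36 at the transition state, a C7-C3 bond order of 1.53 and an N9-N6 bond order of 2.14. N5-C7 has covered 31% of the way to its product bond order, and N6-C3 has covered 34% of the way to its product bond order. The two forming bonds have made 32% of their change in bond order on average, with a synchronicity of 0.95 at the transition state. On the place of the saddle point along the path, the blind forecast that the transition state would be central does not hold: this is an early transition state.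

Next, charge. Partner B has given up 0.13 e of charge at the transition state, and partner A has taken up 0.13 e of charge at the transition state. The path opens with a charge of -0.28 e on N5 at the reactant end of the path and reaches a charge of -0.21 e on N5 at the transition state. At the methylene end it opens with a charge of -0.32 e on C7 at the reactant end of the path and reaches a charge of -0.23 e on C7 at the transition state.

Then the energies. Unless something else is named, an energy here is an electronic energy at ωB97M-V/def2-TZVP on geometries from B3LYP-D3(BJ)/def2-SVP in the gas phase and a barrier is counted from the complex of the two partners. For the whole step the calculation has a reaction energy of -28.5 kcal/mol at ωB97M-V/def2-TZVP//B3LYP-D3(BJ)/def2-SVP in the gas phase, in electronic energy, between the minima at the two ends of the path.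

Two side checks concern the surroundings. Going from the gas phase to the SMD (solvation model based on density) continuum model of acetonitrile at B3LYP-D3(BJ)/def2-SVP, in electronic energy, lowers the barrier, counted from the separated molecules, by 1.2 kcal/mol. Going from the gas phase to the SMD (solvation model based on density) continuum model of toluene at B3LYP-D3(BJ)/def2-SVP, in electronic energy, lowers the barrier, counted from the separated molecules, by 1.4 kcal/mol.

The barrier itself is the question left for these notes. With the saddle point and the minima on both sides kept as optimised at B3LYP-D3(BJ)/def2-SVP, the barrier in electronic energy above the complex of the two partners in the gas phase comes to 20.0 kcal/mol at B3LYP-D3(BJ)/def2-SVP, 19.1 kcal/mol at B3LYP/6-31G(d), 18.5 kcal/mol at B3LYP-D3(BJ)/6-31G(d), 21.7 kcal/mol at B3LYP-D3(BJ)/def2-TZVP and 24.8 kcal/mol at ωB97M-V/def2-TZVP. The blind forecast of 19.0 kcal/mol for the barrier in electronic energy above the complex of the two partners at ωB97M-V/def2-TZVP//B3LYP-D3(BJ)/def2-SVP in the gas phase came out 5.8 kcal/mol too low.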